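In `CC(C)/[CH:1]=[S+:3]/[O-:2].CNC(=O)[CH:4]=[CH2:7]>>CNC(=O)[C@@H:4]1[C@@H:1](C(C)C)[S:3][O:2][CH2:7]1`, the bonds that have to be made are C1-C4 and O2-C7. The step drawn here, read from left to right, is a 1,3-dipolar cycloaddition of a sulfine (a thiocarbonyl oxide) to an alkene. This sulfine has two forms, and this step starts from the one with the larger group on carbon across from the oxygen; its barrier and reaction energy count from that form alone. The sulfine `CC(C)/[CH:1]=[S+:3]/[O-:2]` has C1 doubly bonded to S3; C1 carries one hydrogen and an isopropyl group, S3 bears a formal positive charge, and O2, singly bonded to S3, bears a formal negative charge. The alkene `CNC(=O)[CH:4]=[CH2:7]` has a methylene end at C7, while C4 carries one hydrogen and the methylcarbamoyl group. C1-S3 drops to a single bond, and C4-C7 drops to a single bond. At the transition state the reacting atoms form a ring of five atoms; this transition state is exo, and the carbonyl group on C4 is s-trans. The product `CNC(=O)[C@@H:4]1[C@@H:1](C(C)C)[S:3][O:2][CH2:7]1` is a neutral ring of five members, read round as C1, S3, O2, C7, C4, and C1 and C4 are its two stereocentres as drawn. The isopropyl group and the methylcarbamoyl group stand on adjacent ring atoms. All barriers rest on electronic energies from B3LYP-D3(BJ)/def2-SVP; the geometries are those optimised in the gas phase, and a solvent model enters by single-point energies on them; barriers are heights above the separated molecules. This step has a barrier of 5.4 kcal/mol in the gas phase and one of 7.4 kcal/mol in a conductor-like polarizable continuum model of toluene: the change of medium shifts the barrier by +2.0 kcal/mol. Looking at all 492 counted steps of this class, the median shift of the barrier is +1.3 kcal/mol; eight of ten lie between +0.7 kcal/mol and +1.9 kcal/mol; this step is one of the counted; it lies above that span. With a further step of the class in view, the estimate of the barrier in the conductor-like model of toluene is the value in the gas phase plus 1.3 kcal/mol, the margin being 0.6 kcal/mol, the farthest that the span runs from its median; what the margin covers is the shift's spread among the counted steps, not a model's error. This step's barrier by the rule is 5.4 kcal/mol plus 1.3 kcal/mol, which is 6.7 kcal/mol; computed in the conductor-like model of toluene, the barrier is 7.4 kcal/mol; the gap, 0.7 kcal/mol, lies outside the margin; without the 1.3 kcal/mol of the rule the gap is 2.0 kcal/mol. A basis as small as def2-SVP describes oxidised sulfur poorly. This step's gas-phase barrier is better taken from ωB97M-V/def2-TZVP, which on the same geometries gives 17.3 kcal/mol.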